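A: On seeing `C[C@:4]1([C:6](=O)CC#N)[CH:3]=[CH:9][CH:8]=[CH:7]1>>C[C:4]1=[CH:7][CH:8]=[CH:9][C@@H:3]1[C:6](=O)CC#N`, the forecaster pictured C6 sitting over the edge between C4 and C3 at the transition state, partly bonded to both.

B: What kind of step are we dealing with?

A: As drawn, from left to right, this step is a [1,5]-sigmatropic shift of an acyl group around a cyclopentadiene ring.

B: What can be read straight off the drawing?

A: C6 is the carbonyl carbon. It starts on C4, the ring carbon that also carries the methyl group, and its other neighbours are the oxygen and the carbon leading to the cyano group. C6-C4 breaks and C6-C3 forms. In the same step C4-C7 rises to a double bond and C9-C8 rises to a double bond, while C3-C9 drops to a single bond and C8-C7 drops to a single bond.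

B: How did the forecaster approach the height of the climb?

A: It reasoned that acyl groups were among the most mobile migrating groups in this kind of shift. The forecaster argued that the carbonyl carbon could accept electron density from the ring fragment. It thought the cyano group should make the acyl unit slightly more electrophilic and trim the barrier a little. It expected a barrier clearly below that of a hydrogen or alkyl shift.

B: And the shape of the transition state?

A: The forecaster expected the forward step to be mildly downhill because the methyl group would end up on a double bond. It expected both partial bonds to stretch to roughly the same length. The forecaster reasoned that the slight exothermicity would leave the breaking bond to C4 marginally shorter than the forming bond to C3. It concluded that the transition state would be central.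

B: Now the calculation. Is there a genuine saddle point?

A: The optimised structure carries a single imaginary frequency of 527i cm-1.

B: Take the breaking bond.

A: The calculation opens with a C6-C4 distance of 1.55 Å at the reactant end of the path. The saddle point then has a C6-C4 distance of 1.86 Å at the transition state. The forecast of 2.18 Å for C6-C4 was 0.32 Å too long.

B: And the forming bond at C3?

A: Its end point is a C6-C3 distance of 1.53 Å at the product end of the path. The optimised saddle point shows a C6-C3 distance of 1.86 Å at the transition state. The forecast of 2.22 Å for C6-C3 was 0.36 Å too long.

B: What about the energies?

A: Energies are given in electronic energy at ωB97M-V/def2-TZVP//B3LYP-D3(BJ)/def2-SVP in the gas phase, unless something else is named, and a barrier is counted from the reactant at its lowest located minimum. The overall change carries a reaction energy of -2.0 kcal/mol in electronic energy between the separate, relaxed molecules of the two sides at ωB97M-V/def2-TZVP//B3LYP-D3(BJ)/def2-SVP in the gas phase. The climb comes out as a barrier in electronic energy above the reactant at its lowest located minimum at ωB97M-V/def2-TZVP//B3LYP-D3(BJ)/def2-SVP in the gas phase that comes to 22.1 kcal/mol. The blind forecast of 20.0 kcal/mol for the barrier in electronic energy above the reactant at its lowest located minimum at ωB97M-V/def2-TZVP//B3LYP-D3(BJ)/def2-SVP in the gas phase was 2.1 kcal/mol too low.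

B: How far has each bond come at the saddle point?

A: The charges are IAO charges and the bond orders are of Wiberg's kind, in the IAO basis, at B3LYP-D3(BJ)/def2-SVP. The two bonds at C6 show a bond order of 0.46 for C6-C4 at the transition state and a bond order of 0.46 for C6-C3. C6-C4 has made 51% of its change in bond order, and C6-C3 has made 48% of its change in bond order. Within the ring the computed structure has a bond order of 1.29 for C4-C7 and a bond order of 1.43 for C9-C8. Beside them stand a bond order of 1.33 for C3-C9 and a bond order of 1.45 for C8-C7.

B: And along the path?

A: Along the path C6-C4 and C6-C3 change together, and the step has a synchronicity of 0.97 at the transition state. The path has a single stage.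

B: Where does that place the transition state?

A: The blind forecast that the transition state would be central holds: this is a central transition state.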